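Which bonds have to be made and broken in `[NH:2]=[NH+:6][NH-:7].CO[C:3]#[CH:8]>>CO[C:3]1=[CH:8][NH:2][NH:6][NH:7]1`?

As drawn, from left to right, this step is a 1,3-dipolar cycloaddition of an azimine to an alkyne.

Which changes does the drawing demand? Two new bonds are needed: N2-C8 forms and N7-C3 forms. As drawn, neither partner loses a bond outright. N2-N6 drops to a single bond. C8-C3, a triple bond on the left, is a double bond on the right.

What does the azimine carry at its reacting atoms? The azimine `[NH:2]=[NH+:6][NH-:7]` is an open chain of three nitrogen atoms with N6 in the middle. N2 stands at one end, is joined to N6 by the double bond and carries one hydrogen. N7 stands at the other end, is joined to N6 by a single bond, and carries one hydrogen and the formal negative charge. N6 carries one hydrogen and the formal positive charge. The chain has no substituent beyond these hydrogens, and the molecule as a whole is neutral.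

What does the alkyne carry? The alkyne `CO[C:3]#[CH:8]` has two carbon atoms, C3 and C8, joined by the triple bond. C3 carries a methoxy group, attached through its oxygen. C8 carries one hydrogen. The drawing pairs the hydrogen-bearing C8 with N2, and the methoxy-bearing C3 with N7.

What is new in the product? The product `COC1=CNNN1` has a ring of five atoms, three nitrogens in a row and two carbons, and each nitrogen in it is a neutral atom with one hydrogen.

Geometries from B3LYP-D3(BJ)/def2-SVP; on them electronic energies in the gas phase, barriers from the separated molecules. The barrier of this step: 14.8 kcal/mol at M06-2X/def2-TZVP; 14.1 kcal/mol at ωB97M-V/def2-TZVP; the move, -0.7 kcal/mol. Its class, 255 steps computed alike, has a median of -0.9 kcal/mol for that change, with eight of ten from -1.7 kcal/mol to -0.2 kcal/mol: this step lies inside that span. A next step of this class computed alike: its barrier at M06-2X/def2-TZVP plus the class's median, give or take 0.8 kcal/mol, is what to expect at ωB97M-V/def2-TZVP: it held in eight of ten or more of these steps. This step's own sum, 13.9 kcal/mol, misses its barrier at ωB97M-V/def2-TZVP by 0.2 kcal/mol: within the allowance.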